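The forecaster in this case could see the structures, the bonds that change, the level and the medium, but it saw no number of the calculation. It could see no energy, no length and no bond order. The step as drawn is `CCOC(=O)C[S:5]C.[CH3:1][Br:3]>>CCOC(=O)C[S@@+:5](C)[CH3:1].[Br-:3]`. As drawn, from left to right, this step is a bimolecular alkylation of a sulfide by an alkyl halide to a sulfonium salt. Partner A is `CCOC(=O)C[S:5]C`, which bears S5, and partner B is `[CH3:1][Br:3]`, which bears C1 and Br3. In partner A, S5 is bonded to a methyl group and to a methylene carbon, and that methylene carbon carries the ester group. In partner B, C1 is a methyl carbon bonded to Br3. S5-C1 forms and C1-Br3 breaks in the same step, so S5 ends with three carbon neighbours and a formal positive charge, and Br3 leaves as an anion.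

From these structures the forecaster reasoned that the ester group would pull electron density from S5 through the methylene carbon. It concluded that the lone pair on S5 should be less available than in a thioether without that group. It thought sulfur a soft and polarizable nucleophile matched to a soft methyl carbon. It judged that a methyl carbon should offer easy access to the incoming sulfur. The forecaster reasoned that the damped sulfur should still put the barrier above that of a thioether without the ester group. For the transition state the forecaster pictured S5-C1 and C1-Br3 each stretched beyond a normal bond length by a like amount. It concluded that such a balance would make the transition state central.

Now to the computed structures. The path runs in one stage, through a saddle point with a single imaginary frequency of 438i cm-1. The first question is the length of the bond that breaks. For this bond the computed structures have a C1-Br3 distance of 1.97 Å at the reactant end of the path and a C1-Br3 distance of 2.49 Å at the transition state. The forecast of 2.42 Å for C1-Br3 is 0.07 Å shorter than the calculated value and counts as a hit. The next question is the length of the bond that forms. On the forming side the path has an S5-C1 distance of 1.81 Å at the product end of the path and an S5-C1 distance of 2.41 Å at the transition state. The forecast of 2.30 Å for S5-C1 is 0.11 Å shorter than the calculated value and counts as a hit. Across C1 the saddle geometry has an angle S5-C1-Br3 of 179° at the transition state. In the motion over the saddle, S5-C1 makes up 54% of the stretching of the two forming and breaking bonds in the imaginary mode, and C1-Br3 makes up 46% of the stretching of the two forming and breaking bonds in the imaginary mode.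

Lengths are one measure of the saddle point, and bond orders are another. The bond orders are of Wiberg's kind, in the IAO basis and the charges are IAO charges, at B3LYP-D3(BJ)/ma-def2-SVP (with p functions on hydrogen). The optimised structure has an S5-C1 bond order of 0.43 at the transition state and a C1-Br3 bond order of 0.48. How far have the two bonds come? Here S5-C1 has made 43% of its change in bond order, and C1-Br3 has made 52% of its change in bond order. The two forming and breaking bonds have made 48% of their change in bond order on average, and the structure has a synchronicity of 0.90 at the transition state. The blind forecast that the transition state would be central holds: the transition state is central.

Between the two molecules, partner A has given up 0.35 e of charge at the transition state, and partner B has taken up 0.35 e of charge at the transition state. Turning to the frontier orbitals, the gap from the HOMO of partner B to the LUMO of partner A at B3LYP-D3(BJ)/ma-def2-SVP (with p functions on hydrogen), 7.1 eV, is larger than the gap from the HOMO of partner A to the LUMO of partner B at B3LYP-D3(BJ)/ma-def2-SVP (with p functions on hydrogen), 6.0 eV.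

The energies remain: what does it cost to bring the partners into this geometry, and how high is the climb? The level is ωB97M-V/def2-TZVP//B3LYP-D3(BJ)/ma-def2-SVP (with p functions on hydrogen) in a conductor-like polarizable continuum model of acetonitrile and the energies are given in electronic energy, unless something else is named; a barrier is counted from the separated molecules; the geometries were optimised in that medium too. The electronic distortion energy of partner B at B3LYP-D3(BJ)/ma-def2-SVP (with p functions on hydrogen) in a conductor-like polarizable continuum model of acetonitrile, 23.3 kcal/mol, is larger than that of partner A, 0.7 kcal/mol. Set against this stands an electronic interaction energy of -12.2 kcal/mol between the two distorted partners at the transition state at B3LYP-D3(BJ)/ma-def2-SVP (with p functions on hydrogen) in a conductor-like polarizable continuum model of acetonitrile. For the whole step the calculation arrives at a reaction energy in electronic energy between the separate, relaxed molecules of the two sides at ωB97M-V/def2-TZVP//B3LYP-D3(BJ)/ma-def2-SVP (with p functions on hydrogen) in a conductor-like polarizable continuum model of acetonitrile that comes to -4.8 kcal/mol. The functional used for the geometries yields a barrier of 11.7 kcal/mol in electronic energy above the separated molecules at B3LYP-D3(BJ)/ma-def2-SVP (with p functions on hydrogen) in a conductor-like polarizable continuum model of acetonitrile. The final energies give a barrier of 17.9 kcal/mol in electronic energy above the separated molecules at ωB97M-V/def2-TZVP//B3LYP-D3(BJ)/ma-def2-SVP (with p functions on hydrogen) in a conductor-like polarizable continuum model of acetonitrile. The blind forecast of 22.0 kcal/mol for the barrier in electronic energy above the separated molecules at ωB97M-V/def2-TZVP//B3LYP-D3(BJ)/ma-def2-SVP (with p functions on hydrogen) in a conductor-like polarizable continuum model of acetonitrile lies 4.1 kcal/mol over the calculated value.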